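Start with what sits on the reacting atoms in `[CH:1]#[N+:4][S-:2].C[C:5](C)=[CH:9]OC(F)(F)F>>C[C:5]1(C)[S:2][N:4]=[CH:1][C@@H:9]1OC(F)(F)F`. On the alkene, C5 carries two methyl groups, and C9 carries a hydrogen and a trifluoromethoxy group, joined through its oxygen. What about the other partner? There, C1 carries a hydrogen and a triple bond to N4, and N4 carries S2. The drawing puts a formal plus charge on N4 and a formal minus charge on S2. Which bonds must form? You can read them off: C1-C9 forms, and S2-C5 forms. The C9-C5 double bond drops to a single bond, and the C1-N4 triple bond drops to a double bond. The product is a five-membered ring.

As drawn, from left to right, this step is a 1,3-dipolar cycloaddition of a nitrile sulfide to an alkene.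

How high should the barrier be? The forecaster reasoned that nitrile sulfides are very reactive dipoles with small distortion costs, so that the barrier should stay low. The forecaster thought the two methyl groups and the trifluoromethyl group should push it slightly above the barrier of a bare alkene.

And the energy of the whole step? The forecaster expected a strongly negative reaction energy from trading two pi bonds for two new sigma bonds. It reasoned that the weak carbon-sulfur bond should temper the gain somewhat.

Now you need one convention: unless something else is named, an energy here is an electronic energy at ωB97M-V/def2-TZVP on geometries from B3LYP-D3(BJ)/def2-SVP in the gas phase, and a barrier is counted from the separated molecules.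

For this saddle point the calculation gives a 13.2 kcal/mol barrier in electronic energy above the separated molecules at ωB97M-V/def2-TZVP//B3LYP-D3(BJ)/def2-SVP in the gas phase.

The blind forecast of 11.0 kcal/mol for the barrier in electronic energy above the separated molecules at ωB97M-V/def2-TZVP//B3LYP-D3(BJ)/def2-SVP in the gas phase came out 2.2 kcal/mol too low.

What if you keep the geometries and swap the level? Keeping the structures of the saddle point and of the minima on both sides as B3LYP-D3(BJ)/def2-SVP gave them, the barrier in electronic energy above the separated molecules in the gas phase is 8.3 kcal/mol at B3LYP-D3(BJ)/def2-SVP, 11.0 kcal/mol at B3LYP-D3(BJ)/def2-TZVP, 12.5 kcal/mol at M06-2X/6-311+G(d,p), 12.1 kcal/mol at M06-2X/6-31G(d) and 13.2 kcal/mol at ωB97M-V/def2-TZVP.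

Now set each level against the one that supplied the geometries. In electronic energy in the gas phase, the change from B3LYP-D3(BJ)/def2-SVP to B3LYP-D3(BJ)/def2-TZVP//B3LYP-D3(BJ)/def2-SVP raises the barrier, counted from the separated molecules, by 2.7 kcal/mol. Then, in electronic energy in the gas phase, the change from B3LYP-D3(BJ)/def2-SVP to M06-2X/6-31G(d)//B3LYP-D3(BJ)/def2-SVP raises the barrier, counted from the separated molecules, by 3.8 kcal/mol. Finally, in electronic energy in the gas phase, the change from B3LYP-D3(BJ)/def2-SVP to M06-2X/6-311+G(d,p)//B3LYP-D3(BJ)/def2-SVP raises the barrier, counted from the separated molecules, by 4.2 kcal/mol.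

Where does the step lead? The path ends with a reaction energy in electronic energy between the minima at the two ends of the path at B3LYP-D3(BJ)/def2-SVP in the gas phase that comes to -35.0 kcal/mol. The home level gives a reaction energy in electronic energy between the minima at the two ends of the path at ωB97M-V/def2-TZVP//B3LYP-D3(BJ)/def2-SVP in the gas phase that comes to -44.0 kcal/mol. You also have a reaction energy in electronic energy between the separate, relaxed molecules of the two sides at ωB97M-V/def2-TZVP//B3LYP-D3(BJ)/def2-SVP in the gas phase that comes to -49.8 kcal/mol.

The blind forecast of -44.0 kcal/mol for the reaction energy in electronic energy between the separate, relaxed molecules of the two sides at ωB97M-V/def2-TZVP//B3LYP-D3(BJ)/def2-SVP in the gas phase came out 5.8 kcal/mol too high.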